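Which bonds have to be made and broken in `CC[C:6](C)=[N+:1]=[N-:8].CC(=O)[C:7]#[CH:5]>>CC[C@@:6]1(C)[N:1]=[N:8][CH:5]=[C:7]1C(C)=O`, and between which labelled atoms?

The step drawn here, read from left to right, is a 1,3-dipolar cycloaddition of a diazo compound to an alkyne.

Two bonds have to be made: C6-C7 forms and N8-C5 forms. No bond is broken outright, but C6-N1 drops to a single bond and C7-C5 drops to a double bond. Now take the molecules. In the diazo compound `CC[C:6](C)=[N+:1]=[N-:8]`, C6 carries a methyl group and an ethyl group and is double-bonded to N1, which bears a formal positive charge; N1 is double-bonded to the terminal N8, which bears a formal negative charge. In the alkyne `[CH:5]#[C:7]C(C)=O`, C5 is the terminal carbon and bears one hydrogen, while C7 bears the acetyl group. The pairing as drawn joins C6 to the acetyl-bearing carbon and N8 to the hydrogen-bearing carbon. In the product `CC[C@@:6]1(C)[N:1]=[N:8][CH:5]=[C:7]1C(C)=O`, C6, N1, N8, C5 and C7 make up a five-membered ring, and both formal charges are gone. C6 now has four different substituents, namely methyl, ethyl, N1 and C7, and its configuration is drawn as one enantiomer.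

Nothing was optimised in a solvent model: the gas-phase geometries are kept, and the energy in such a model is computed on them as they are; the barriers told here are electronic energies, all at B3LYP-D3(BJ)/def2-SVP; as its zero a barrier has the separated molecules. The barrier of this step is 2.4 kcal/mol in the gas phase, 3.2 kcal/mol in a conductor-like polarizable continuum model of toluene; that makes a shift of +0.8 kcal/mol. Looking at all 739 counted steps of this class, the same change of medium shifts the barrier by +1.0 kcal/mol in the median, and by +0.1 kcal/mol to +1.7 kcal/mol in eight of ten; this step belongs to those counted and lies within that span. If a further step of this class is in question, add 1.0 kcal/mol to its barrier in the gas phase to estimate the one in the conductor-like model of toluene; the margin that goes with the estimate is 0.9 kcal/mol, the farthest that the span runs from its median; the margin speaks of the shift alone and leaves open whether the continuum model is right; the margin of this class is larger than half of its median shift (0.9 kcal/mol against 1.0 kcal/mol): in eight of ten counted steps the barrier shifts the same way, by +0.1 kcal/mol at one end and +1.7 kcal/mol at the other, so the class gives the direction and not the size. Carried out on this step, the rule gives 2.4 kcal/mol plus 1.0 kcal/mol, that is 3.4 kcal/mol, and the calculation in the conductor-like model of toluene has 3.2 kcal/mol, a distance of 0.2 kcal/mol, inside the margin; without the 1.0 kcal/mol of the rule the gap is 0.8 kcal/mol.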